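I start from the drawing: `COC(=O)[C:9](C(C)=O)=[N+:8]=[N-:6].C/[CH:5]=[CH:4]\CC#N>>COC(=O)[C@:9]1(C(C)=O)[N:8]=[N:6][C@H:5](C)[C@@H:4]1CC#N`. C9 is the diazo carbon, and it carries an ester group and a ketone group. N8 stands next to it, and N6 is the terminal nitrogen. On the alkene, C5 carries a methyl group and C4 carries a cyanomethyl group. C9-C4 forms, N6-C5 forms, and a five-membered ring closes. C4-C5 drops to a single bond, and so does C9-N8.

The step drawn here, read from left to right, is a 1,3-dipolar cycloaddition of a diazo compound to an alkene.

What would the structures alone suggest? The forecaster reasoned that two carbonyl groups on C9 would make the dipole stable and reluctant. It thought that this dipole would want an electron-rich partner. The forecaster argued that the methyl and cyanomethyl groups would donate little. The forecaster expected a mediocre orbital match. It expected a barrier above that of a simple diazoalkane with a terminal alkene. The forecaster reasoned that two new bonds for two pi bonds should pay strongly. It expected the dipole to give up conjugation with both carbonyl groups. The forecaster expected the cis substituents to add an eclipsing cost in the ring. It concluded that the reaction would be downhill by a moderate amount.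

Now I need the height of the climb. The level is ωB97M-V/def2-TZVP//B3LYP-D3(BJ)/def2-SVP in the gas phase, the energies are given in electronic energy and a barrier is counted from the separated molecules, unless something else is named. The calculation gives a barrier that comes to 22.5 kcal/mol above the separated molecules, in electronic energy at ωB97M-V/def2-TZVP//B3LYP-D3(BJ)/def2-SVP in the gas phase. The blind forecast of 25.0 kcal/mol for the barrier in electronic energy above the separated molecules at ωB97M-V/def2-TZVP//B3LYP-D3(BJ)/def2-SVP in the gas phase turned out 2.5 kcal/mol too high.

I move on to the other kinds of energy. Zero-point energy is the vibrational energy a molecule keeps even in its lowest state. That term brings me to a barrier that comes to 23.9 kcal/mol above the separated molecules, in electronic energy with zero-point energy at ωB97M-V/def2-TZVP//B3LYP-D3(BJ)/def2-SVP in the gas phase. Going from electronic energy to electronic energy with zero-point energy at B3LYP-D3(BJ)/def2-SVP in the gas phase raises the barrier, counted from the separated molecules, by 1.4 kcal/mol.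

Next I have a barrier that comes to 23.1 kcal/mol above the separated molecules, in enthalpy at ωB97M-V/def2-TZVP//B3LYP-D3(BJ)/def2-SVP in the gas phase. Going from electronic energy to enthalpy at B3LYP-D3(BJ)/def2-SVP in the gas phase moves the barrier, counted from the separated molecules, by 0.6 kcal/mol: the two values count as about the same.

After that I take a barrier that comes to 38.6 kcal/mol above the separated molecules, in free energy (harmonic, 1 atm) at ωB97M-V/def2-TZVP//B3LYP-D3(BJ)/def2-SVP in the gas phase. Going from electronic energy to free energy (harmonic, 1 atm) at B3LYP-D3(BJ)/def2-SVP in the gas phase raises the barrier, counted from the separated molecules, by 16.1 kcal/mol. The treatment of the low modes leaves me with a barrier that comes to 38.9 kcal/mol above the separated molecules, in free energy (low modes after Grimme, 1 atm) at ωB97M-V/def2-TZVP//B3LYP-D3(BJ)/def2-SVP in the gas phase. The change of standard state gives a barrier that comes to 36.7 kcal/mol above the separated molecules, in free energy (harmonic, 1 M) at ωB97M-V/def2-TZVP//B3LYP-D3(BJ)/def2-SVP in the gas phase. Both changes at once give a barrier that comes to 37.0 kcal/mol above the separated molecules, in free energy (low modes after Grimme, 1 M) at ωB97M-V/def2-TZVP//B3LYP-D3(BJ)/def2-SVP in the gas phase.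

I keep the structures and change the level. Level after level on the same structures (the saddle point and the minima on both sides, from B3LYP-D3(BJ)/def2-SVP), the barrier in electronic energy above the separated molecules in the gas phase reads 17.0 kcal/mol at B3LYP-D3(BJ)/def2-SVP, 24.7 kcal/mol at M06-2X/def2-TZVP, 16.6 kcal/mol at PBE0-D3(BJ)/def2-SVP, 25.7 kcal/mol at ωB97X-D/def2-TZVP and 22.5 kcal/mol at ωB97M-V/def2-TZVP. I check each one against the level of the geometry. First, in electronic energy in the gas phase, the change from B3LYP-D3(BJ)/def2-SVP to M06-2X/def2-TZVP//B3LYP-D3(BJ)/def2-SVP raises the barrier, counted from the separated molecules, by 7.7 kcal/mol. Next, in electronic energy in the gas phase, the change from B3LYP-D3(BJ)/def2-SVP to ωB97X-D/def2-TZVP//B3LYP-D3(BJ)/def2-SVP raises the barrier, counted from the separated molecules, by 8.7 kcal/mol. Then, in electronic energy in the gas phase, the change from B3LYP-D3(BJ)/def2-SVP to PBE0-D3(BJ)/def2-SVP//B3LYP-D3(BJ)/def2-SVP moves the barrier, counted from the separated molecules, by 0.4 kcal/mol: the two values count as about the same.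

Where does the step lead? The path ends with a -13.4 kcal/mol reaction energy between the minima at the two ends of the path, in electronic energy at ωB97M-V/def2-TZVP//B3LYP-D3(BJ)/def2-SVP in the gas phase. I also note a -5.6 kcal/mol reaction energy between the minima at the two ends of the path, in electronic energy at B3LYP-D3(BJ)/def2-SVP in the gas phase. The two sides show a -25.6 kcal/mol reaction energy between the separate, relaxed molecules of the two sides, in electronic energy at ωB97M-V/def2-TZVP//B3LYP-D3(BJ)/def2-SVP in the gas phase. The blind forecast of -20.0 kcal/mol for the reaction energy in electronic energy between the separate, relaxed molecules of the two sides at ωB97M-V/def2-TZVP//B3LYP-D3(BJ)/def2-SVP in the gas phase turned out 5.6 kcal/mol too high.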